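Bonds to make, read off `C=C[C:7]#[N+:6][O-:3].C[C@@H](Br)[CH:1]=[O:2]>>C=C[C:7]1=[N:6][O:3][C@H:1]([C@@H](C)Br)[O:2]1`: C7-O2 and O3-C1; no bond breaks outright in the drawing. The step drawn here, read from left to right, is a 1,3-dipolar cycloaddition of a nitrile oxide to a carbonyl group.

One molecule, `C=C[C:7]#[N+:6][O-:3]`, is the nitrile oxide. Its C7 is triple-bonded to N6 and bears a vinyl group, N6 carries a formal plus charge, and O3, bonded to N6, carries a formal minus charge. The other molecule, `C[C@@H](Br)[CH:1]=[O:2]`, is an aldehyde. Its C1 is double-bonded to O2 and bears one hydrogen and a neighbouring carbon; that carbon bears a bromine, a methyl group and a hydrogen, and is a stereocentre as drawn. The carbonyl oxygen O2 bonds to the nitrile carbon C7, and the oxide oxygen O3 bonds to the carbonyl carbon C1. C7-N6 is drawn triple on the left and double on the right, and O2-C1 drops to a single bond. The product, `C=C[C:7]1=[N:6][O:3][C@H:1]([C@@H](C)Br)[O:2]1`, is a five-membered ring of C7, N6, O3, C1 and O2 with no formal charges. Its C1 holds two oxygens, O2 and O3, and is drawn as a new stereocentre.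

The barriers told here are electronic energies, all at B3LYP-D3(BJ)/def2-SVP; every barrier is taken from the separated molecules; a solvent model enters by single points alone, on the geometries optimised in the gas phase. For this step a barrier of 7.5 kcal/mol in the gas phase stands beside one of 10.4 kcal/mol in a conductor-like polarizable continuum model of acetonitrile: a change of +2.9 kcal/mol. Taking the 72 counted steps of the class together, the shifts centre on a median of +2.8 kcal/mol, with eight of ten inside +2.3 kcal/mol to +3.5 kcal/mol; this step, itself counted, lies within that span. When a further step of the class is taken up, the barrier in the gas phase plus 2.8 kcal/mol serves as the estimate of the one in the conductor-like model of acetonitrile; the margin on that is 0.7 kcal/mol (so far does the span reach from its median); the margin tells how well the one medium's barrier can stand in for the other's, nothing on the continuum model's accuracy. Worked through for this step, 7.5 kcal/mol plus 2.8 kcal/mol equals 10.3 kcal/mol; in the conductor-like model of acetonitrile the calculation finds 10.4 kcal/mol; the two lie 0.1 kcal/mol apart, inside the margin; had nothing been added, 2.9 kcal/mol would lie between the two.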